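`C[C:1](C)(CO)[C:7]#[N:2]`

Two methyl groups, a hydroxymethyl group and a cyano group sit on C1 in `C[C:1](C)(CO)[C:7]#[N:2]>>C[C:1](C)(CO)[N+:2]#[C-:7]`. A carbon-nitrogen bond forms and a carbon-carbon bond breaks: this step and the other members of its class, steps that start from one molecule, taken from two public data sets and computed anew, share this pattern of bonds. In the steps of one class the same bonds change and the same ones share an atom; the members have at most 10 non-hydrogen atoms.

What is the reactant? It is one open-chain molecule of seven non-hydrogen atoms, with a nitrile at one end and a primary alcohol at the other. C1 is a quaternary carbon and bears no hydrogen. The cyano group is joined to C1 through C7, and C7 is triple-bonded to N2, the terminal atom of that branch. The hydroxyl group stands on the methylene carbon next to C1, so its oxygen lies two bonds from C1. No atom of the reactant carries a formal charge.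

Which bonds change? C1-C7 breaks and C1-N2 forms. Both bonds have C1 at one end, and the step starts from this one molecule and ends in one molecule, an isomer of the reactant.

What is new in the product? C1 now bears N2 where it bore C7, and the new group on C1 is an isocyano group. N2 carries a formal positive charge. C7 carries a formal negative charge and is the terminal atom, bonded to N2 alone.

Electronic energies in the gas phase, barriers from the minimum at the reactant end of the path; both levels on geometries from B3LYP-D3(BJ)/def2-SVP. Between M06-2X/def2-TZVP and ωB97M-V/def2-TZVP this step's barrier moves by -1.3 kcal/mol: from 59.3 kcal/mol to 58.0 kcal/mol. That move has a median of -0.6 kcal/mol in its class (297 steps computed alike) and runs from -1.4 kcal/mol to +2.3 kcal/mol in eight of ten: this step lies inside that span. The class moves by -0.6 kcal/mol in the median, by less than its allowance; on a single step the median may help or not; the barrier at ωB97M-V/def2-TZVP of a next step computed alike is estimated by its barrier at M06-2X/def2-TZVP with the class's median added, give or take 2.9 kcal/mol: it held in eight of ten or more of these steps. Left as it stands, this step's 59.3 kcal/mol at M06-2X/def2-TZVP lies 1.3 kcal/mol from its barrier at ωB97M-V/def2-TZVP; the class's median added gives a sum of 58.7 kcal/mol, 0.7 kcal/mol away: within the allowance. This step belongs to the 297 steps counted.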